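In the reactant `[H]/N=[CH:4]\[O:6][N:3](C)C` the carbon C4 carries one hydrogen, a double bond to an imine nitrogen that itself bears a hydrogen, and a single bond to the oxygen O6. O6 is the bridge of the molecule: on its other side stands N3, a neutral amine nitrogen with two methyl groups. C4 and N3 are thus both neighbours of O6 and are joined to each other by no bond. In the product `[H]/N=[CH:4]\[N+:3](C)(C)[O-:6]` the order of the atoms is changed. N3 is now bonded to C4, keeps both methyl groups and keeps O6, so it has four single bonds and a formal positive charge; O6 is attached to N3 alone and has a formal negative charge. The imine group on C4 is drawn the same on both sides of the arrow.

Two bonds account for the whole change. N3-C4 forms and C4-O6 breaks, while the link between O6 and N3 is kept throughout. The carbon C4 therefore moves from one end of the oxygen-nitrogen pair to the other end, and at the saddle point the reacting atoms N3, C4 and O6 form a ring of three atoms. A neutral molecule with no formal charges becomes a molecule with two formal charges on adjacent atoms.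

How high is the saddle point of such a shift above the reactant? And how does that height move when the energies of the same optimised structures are taken again at other levels? A convention comes in before any energy: the level is B3LYP-D3(BJ)/def2-SVP in the gas phase and the energies are given in electronic energy, unless something else is named; a barrier is counted from the minimum at the reactant end of the path. For the climb from `[H]/N=C\ON(C)C` to the three-membered ring the calculation gives a 43.3 kcal/mol barrier in electronic energy above the minimum at the reactant end of the path at B3LYP-D3(BJ)/def2-SVP in the gas phase. The other levels are single points on the structures optimised at B3LYP-D3(BJ)/def2-SVP, taken here in the order of their names. The calculation gives a 44.5 kcal/mol barrier in electronic energy above the minimum at the reactant end of the path at B3LYP/def2-SVP//B3LYP-D3(BJ)/def2-SVP in the gas phase. Next comes a 40.8 kcal/mol barrier in electronic energy above the minimum at the reactant end of the path at M06-2X/def2-TZVP//B3LYP-D3(BJ)/def2-SVP in the gas phase. The last of the series is a 41.6 kcal/mol barrier in electronic energy above the minimum at the reactant end of the path at ωB97M-V/def2-TZVP//B3LYP-D3(BJ)/def2-SVP in the gas phase.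

What does the product end of the path cost at the same four levels? At the geometry's own level the calculation gives a 30.1 kcal/mol reaction energy in electronic energy between the minima at the two ends of the path at B3LYP-D3(BJ)/def2-SVP in the gas phase. The single points then give a 32.2 kcal/mol reaction energy in electronic energy between the minima at the two ends of the path at B3LYP/def2-SVP//B3LYP-D3(BJ)/def2-SVP in the gas phase. After that stands a 25.3 kcal/mol reaction energy in electronic energy between the minima at the two ends of the path at M06-2X/def2-TZVP//B3LYP-D3(BJ)/def2-SVP in the gas phase. The fourth value is a 26.0 kcal/mol reaction energy in electronic energy between the minima at the two ends of the path at ωB97M-V/def2-TZVP//B3LYP-D3(BJ)/def2-SVP in the gas phase.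

Now the shifts of the barrier against the geometry's own level, in the same order. As for the dispersion term, at B3LYP-D3(BJ)/def2-SVP, in electronic energy, the D3(BJ) dispersion term lowers the barrier, counted from the minimum at the reactant end of the path, by 1.2 kcal/mol. For the next level, going from B3LYP-D3(BJ)/def2-SVP to M06-2X/def2-TZVP//B3LYP-D3(BJ)/def2-SVP, in electronic energy in the gas phase, lowers the barrier, counted from the minimum at the reactant end of the path, by 2.5 kcal/mol. Finally, going from B3LYP-D3(BJ)/def2-SVP to ωB97M-V/def2-TZVP//B3LYP-D3(BJ)/def2-SVP, in electronic energy in the gas phase, lowers the barrier, counted from the minimum at the reactant end of the path, by 1.7 kcal/mol.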